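Let us put on the board what the forecaster could see, and what not. It had the drawn structures, the list of bonds that change, the level and the medium; it had no number from any calculation. The step is `C[C:1](C)=[N:9][CH2:7][C:5](C)(C)[CH3:3]>>C[C:1](C)=[NH+:9][CH2-:7].C[C:5](C)=[CH2:3]`. The reactant `C[C:1](C)=[N:9][CH2:7][C:5](C)(C)[CH3:3]` is an imine whose nitrogen N9 bears the methylene carbon C7, and C7 is bonded to the quaternary carbon C5, which in turn bears the methyl carbon C3 with the hydrogen H3. On the product side we have two molecules, `[CH2-:7][NH+:9]=[C:1](C)C` and `[CH2:3]=[C:5](C)C`. Reading the drawings side by side, N9-H3 forms, C5-C7 breaks and C3-H3 breaks, while C5-C3 rises to a double bond. In the first product N9 is drawn with a positive formal charge and C7 with a negative one. The reacting atoms H3, C3, C5, C7 and N9 make a ring of five at the saddle point.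

Now the reasoning from the structures alone. The forecaster reasoned that a ring of five atoms should be a tighter array than the ring of six in a retro-ene reaction. It reasoned that the electrons left on C7 would not be taken up by a neutral pi system, so the charged product should be costly in the gas phase. The forecaster argued that the methyl hydrogens are unactivated and that nothing in the reactant would prepare the charge separation, so the barrier was expected to be large. The forecaster thought that forming the alkene would repay only a small part of that cost, so the transition state should be late. From a late transition state it expected C5-C7 to be largely broken and C3-H3 to be clearly stretched.

We turn to the geometry. At the saddle point the calculation gives lengths of 1.14 Å for N9-H3 and 2.12 Å for C5-C7 and 1.69 Å for C3-H3 at the transition state. To ask how far each bond has changed we need a convention: by bond order is meant the Wiberg bond order in the IAO basis, by charge the IAO charge, at B3LYP-D3(BJ)/def2-SVP on the data set's geometries. The calculation then gives N9-H3 with a bond order of 0.61 at the transition state, C5-C7 with a bond order of 0.45 and C3-H3 with a bond order of 0.26. As shares of the change between reactant and product: N9-H3 has made 69% of its change in bond order, and C3-H3 has made 72% of its change in bond order. For the carbon-carbon bond, C5-C7 has made 54% of its change in bond order. On the two bonds to H3 beside it: at the transition state, N9-H3 is further along than C5-C7, and C3-H3 is further along than C5-C7 at the transition state. Averaged over the three, the three forming and breaking bonds have made 65% of their change in bond order on average at the transition state. On the charges, the calculation gives a charge of -0.34 e on C7 and a charge of -0.11 e on N9.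

Next we need energies, and with them a convention: the level is B3LYP-D3/TZVP in the gas phase and the energies are given in electronic energy, unless something else is named; a barrier is counted from the reactant as the data set optimised it on its own. The energies are the RGD1 data set's own, at B3LYP-D3/TZVP; the set assigned the saddle point to this reaction with a trained classifier and reports no path followed from it at a DFT level; bond orders and charges are ours, at B3LYP-D3(BJ)/def2-SVP on the data set's geometries. For the climb the calculation gives a barrier in electronic energy at B3LYP-D3/TZVP in the gas phase (above the reactant as the data set optimised it on its own) that comes to 71.1 kcal/mol. Between the two sides it gives a reaction energy in electronic energy at B3LYP-D3/TZVP in the gas phase (between the molecules of the two sides, each as the data set optimised it on its own) that comes to 53.4 kcal/mol. For the way back it gives a reverse barrier in electronic energy at B3LYP-D3/TZVP in the gas phase (above the separate products, each as the data set optimised it on its own) that comes to 17.6 kcal/mol.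

That leaves the verdicts, item by item. On the position of the saddle point: the blind forecast that the transition state would be late holds: the transition state is late. On the carbon-carbon distance: the blind forecast of 2.25 Å for C5-C7 at the transition state was 0.13 Å too long, which counts as a hit. On the carbon-hydrogen distance: the forecast of 1.45 Å for C3-H3 was 0.24 Å too short. On the barrier: the blind forecast of 62.0 kcal/mol for the barrier in electronic energy at B3LYP-D3/TZVP in the gas phase (above the reactant as the data set optimised it on its own) was 9.1 kcal/mol too low.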